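How far along its path does the saddle point of this step lie, how does that position go with the reaction energy, and does this step stand with the others of its class?

The groups on the reacting atoms can be read straight from the drawing: `COC(=O)C[C:1](=[O:8])[CH:10]=[C:5]=[O:6].[CH:7]#[CH:2]>>COC(=O)C[c:1]1[o:8][cH:7][cH:2][c:5](=[O:6])[cH:10]1`. In `COC(=O)C[C:1](=[O:8])[CH:10]=[C:5]=[O:6]`, C5 is the ketene carbon: it is doubly bonded to O6 and to C10. C10 carries one hydrogen and stands between C5 and C1. C1 is a ketone carbon with O8 as its carbonyl oxygen. Its remaining substituent is a methylene group, and this methylene is bonded to the carbonyl carbon of a methyl ester group. The ester group therefore stands one carbon away from C1 and sits on no reacting atom itself. The partner `[CH:7]#[CH:2]` is the plainest possible alkyne: C7 and C2 each carry one hydrogen and no other group.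

As drawn, from left to right, this step is a [4+2] cycloaddition of an alpha-oxoketene with an alkyne to a 4H-pyran-4-one.

The four atoms O8, C1, C10 and C5 lie in an unbroken chain in the ketene partner, and C7 and C2 join its two ends. Two bonds form. O8-C7 joins the ketone oxygen to one alkyne carbon, and C5-C2 joins the ketene carbon to the other alkyne carbon. No bond breaks as drawn. Within the chain, O8-C1 drops to a single bond, C10-C5 drops to a single bond, and C1-C10 rises to a double bond. C7-C2 is drawn triple in the alkyne and double in the product.

The product `COC(=O)C[c:1]1[cH:10][c:5](=[O:6])[cH:2][cH:7][o:8]1` contains a six-membered ring, which runs C1, O8, C7, C2, C5, C10 and back to C1. O8 is now the ring oxygen, bonded to C1 and C7. C5 is now a ring ketone carbon, flanked by C2 and C10, and O6 is its carbonyl oxygen outside the ring. C7, C2 and C10 each still carry their one hydrogen. C1 still bears the methylene group with the methyl ester group on it, and no bond of that side chain changes as drawn.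

How far a bond has come means the share that it has made of its change in Wiberg bond order between the path's two ends; energies are electronic, at B3LYP-D3(BJ)/def2-SVP, in the gas phase, counted from the complex of the two partners. 20.7 kcal/mol is the barrier, -56.3 kcal/mol the reaction energy. The saddle point in numbers: O8-C7 2.17 Å (bond order 0.20) and C5-C2 2.09 Å (bond order 0.32). At the saddle point the two forming bonds have come 24% of their way on the mean; its class, 292 steps computed alike, has a median of 24%, with eight of ten from 15% to 27%: this step lies inside that span. Up to a reaction energy of -58.4 kcal/mol, their median, these steps make up the more downhill half, with saddle points at a median of 23%; the other half at 25%: in this class the bonds have come less far at the saddle points of the more downhill steps; this step is of the less downhill half. Taken class by class, 167 classes computed alike: the classes' saddle points lie at a median of 26% in the third with the most downhill median reaction energies (-107.9 kcal/mol to -35.0 kcal/mol), 39% in the middle third, 51% in the third at the uphill end (-7.8 kcal/mol to +38.4 kcal/mol); this step's class, at -58.4 kcal/mol, belongs to the first third; for related steps textbooks know this direction, the more downhill the earlier the saddle point, as the Hammond postulate. Of every 100 steps of this step's class 0 have the bond in O8-C7's place further along at the saddle point, 65 the one in C5-C2's place, and in 35 the two are level or no call can be made; for this step no call can be made. On a next step of this step's class allow for 9 points to either side of the class's median: eight of ten or more of its steps lie within that; less far the more downhill that next step is.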